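Start with what is drawn. The nitrone `COC(=O)C[N+:1](=[CH2:9])[O-:5]` has three atoms in a row that take part: the bare methylene end C9, the nitrogen N1 and the oxygen O5. N1 carries the formal positive charge and O5 the formal negative one. N1 also holds a methylene group, and that methylene holds the methyl ester, which puts the ester group one carbon away from N1. C9 has only hydrogens on it. The partner is cyclopropene, `C1[CH:2]=[CH:6]1`, and it has no substituent at all: C2 and C6 share the ring double bond, each holds one hydrogen, and the third ring atom is a plain methylene linking them.

Put the two together and C9-C2 forms, O5-C6 forms, and C9-N1 and C2-C6 each drop to a single bond. A five-membered ring closes onto the three-membered one. Both paths make these same two new bonds from the same two molecules. They go by two names: the exo path, ending at `COC(=O)CN1C[C@@H]2C[C@@H]2O1`, and the endo path, ending at `COC(=O)CN1C[C@H]2C[C@H]2O1`. These products are mirror images, and the hand drawn is arbitrary: each path gives both enantiomers.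

The forecaster reasoned that small contacts between the partners would decide between the two. It thought that the ester group could rotate out of the way. The forecaster argued that the methylene on N1 would stand close to the ring methylene of cyclopropene on the endo path. It expected that no unsaturated group on the partner would offset that penalty. The forecaster judged that the exo path would have the lower barrier, and that a weak preference would set the gap.

Unless something else is named, an energy here is an electronic energy at ωB97M-V/def2-TZVP on geometries from B3LYP-D3(BJ)/def2-SVP in the gas phase, and a barrier is counted from the separated molecules. On the order of the two barriers, the blind forecast that the exo path would have the lower barrier holds: the barrier in electronic energy above the separated molecules at ωB97M-V/def2-TZVP//B3LYP-D3(BJ)/def2-SVP in the gas phase on the exo path, 3.4 kcal/mol, is lower than that on the endo path, 5.1 kcal/mol. The blind forecast of 1.5 kcal/mol for the gap by which the exo path would lie below the other, both barriers taken in electronic energy above the separated molecules at ωB97M-V/def2-TZVP//B3LYP-D3(BJ)/def2-SVP in the gas phase, came out 0.2 kcal/mol too small, which counts as a hit.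

Now follow each path to its transition state, with an eye on the two new bonds. How far along the way do they stand there? The bond orders are of Wiberg's kind, in the IAO basis, at B3LYP-D3(BJ)/def2-SVP. The transition state is early in both paths. C9-C2 and O5-C6 are about equally far along at the exo transition state, and C9-C2 and O5-C6 are about equally far along at the endo transition state. Across the pair, the two paths are about the same in the mean share of their change in bond order that the two forming bonds have made, the share of its change in bond order that C9-C2 has made, the share of its change in bond order that O5-C6 has made and the synchronicity, all at the transition state.

Back to the two barriers, set against each other. The barrier in electronic energy above the separated molecules at ωB97M-V/def2-TZVP//B3LYP-D3(BJ)/def2-SVP in the gas phase of the endo path lies 1.7 kcal/mol above that of the exo path. The exo path is favoured over the endo path, of the paths computed.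

Turning to the far end of the reaction, the reaction energy in electronic energy between the separate, relaxed molecules of the two sides at ωB97M-V/def2-TZVP//B3LYP-D3(BJ)/def2-SVP in the gas phase on the exo path, -61.6 kcal/mol, and that on the endo path, -61.6 kcal/mol, are about the same. The two barriers can also be read at the method that built the geometries, where the barrier in electronic energy above the separated molecules at B3LYP-D3(BJ)/def2-SVP in the gas phase on the exo path, -1.7 kcal/mol, is lower than that on the endo path, 0.9 kcal/mol.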